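`O[c:8]1o[cH:6][c:3](O)[c:4]1O`

On the five-membered ring of the reactant, hydroxyl groups sit on C8, C3 and C4, and C6 carries the one ring hydrogen; the whole change as drawn is `O[c:8]1o[cH:6][c:3](O)[c:4]1O>>O[C@:8]12O[C@H:6]1[C:3](O)=[C:4]2O`. A class means here the same pattern of bonds that form, break or change their order, between the same elements; its members are steps of two public data sets, computed anew. As a synthetic chemist I read `O[c:3]1[cH:6]o[c:8](O)[c:4]1O` as a furan with three hydroxyl groups. The ring oxygen is bonded to C8 and to C6, the two carbons that flank it. C8 carries a hydroxyl group and is bonded to C4, which carries a hydroxyl group of its own. C6 carries its hydrogen and is bonded to C3, the third carbon with a hydroxyl group. There is one molecule on each side of the arrow, with the same atoms: nothing comes in and nothing leaves. Written with alternating bonds, the furan ring has its double bonds at C8-C4 and C3-C6. In this step C8-C6 forms, joining the two carbons that flank the ring oxygen. C8-C4 drops to a single bond, C3-C6 drops to a single bond, and C4-C3 rises to a double bond. No bond breaks, and the three hydroxyl groups and the hydrogen stay on their carbons. The product, `O[C:3]1=[C:4](O)[C@@:8]2(O)O[C@@H:6]12`, has two new rings that share the new C8-C6 bond: a three-membered ring of C8, C6 and the oxygen, and a four-membered ring of C8, C6, C3 and C4 that holds the double bond. C8 and C6 are now saturated ring-fusion carbons, C8 with its hydroxyl group and C6 with its hydrogen, and C3 and C4 are the two ends of a double bond, each with a hydroxyl group. Both barriers are electronic energies in the gas phase, counted from the minimum at the reactant end of the path, on geometries from B3LYP-D3(BJ)/def2-SVP. This step's barrier is 79.4 kcal/mol at M06-2X/def2-TZVP and 77.6 kcal/mol at ωB97M-V/def2-TZVP: it moves by -1.8 kcal/mol. Over 59 steps of the class, computed alike, that change has a median of -1.2 kcal/mol; its middle eight tenths run from -2.1 kcal/mol to -0.6 kcal/mol: this step lies inside that span. Add the class's median to a barrier at M06-2X/def2-TZVP: in eight of ten or more of these steps the sum lay within 0.9 kcal/mol of the barrier at ωB97M-V/def2-TZVP; on a next step of the class allow for as much. On this step itself 79.4 kcal/mol with the median added gives 78.2 kcal/mol, 0.6 kcal/mol from the 77.6 kcal/mol at ωB97M-V/def2-TZVP: within that allowance; with nothing added the two barriers lie 1.8 kcal/mol apart; this step is itself among the 59 steps counted.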